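A: Take `C[C:8]#[N+:4][N-:2][C:1](C(F)(F)F)=[O:3]>>C[c:8]1[n:4][n:2][c:1](C(F)(F)F)[o:3]1`: a methyl group sits on C8 and a trifluoromethyl group sits on C1.

B: And the atoms between those two carbons?

A: C8 is triple-bonded to N4, which carries the formal positive charge. N2 carries the formal negative charge and is joined to C1, and C1 holds O3 as a carbonyl oxygen.

B: What has to happen to reach the right-hand side?

A: C8-O3 forms. That one new bond joins the two ends of the open chain, so a five-membered ring closes. The ring carries the methyl group and the trifluoromethyl group on its two carbons. As drawn, from left to right, this step is a ring closure of an N-acyl nitrile imine to a 1,3,4-oxadiazole.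

B: Two things stay open. How high is the saddle point on the way to that ring, and what happens to the number when we change the kind of energy we quote?

A: Start with the convention: unless something else is named, an energy here is an electronic energy at ωB97M-V/def2-TZVP on geometries from B3LYP-D3(BJ)/def2-SVP in the gas phase, and a barrier is counted from the minimum at the reactant end of the path. In the calculation the step has a barrier in electronic energy above the minimum at the reactant end of the path at ωB97M-V/def2-TZVP//B3LYP-D3(BJ)/def2-SVP in the gas phase that comes to 5.6 kcal/mol.

B: What is the next kind of energy to try?

A: Zero-point energy is the vibrational energy that a molecule keeps even in its lowest vibrational level. With that term the step has a barrier in electronic energy with zero-point energy above the minimum at the reactant end of the path at ωB97M-V/def2-TZVP//B3LYP-D3(BJ)/def2-SVP in the gas phase that comes to 5.2 kcal/mol.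

B: Then enthalpy?

A: There the step shows a barrier in enthalpy above the minimum at the reactant end of the path at ωB97M-V/def2-TZVP//B3LYP-D3(BJ)/def2-SVP in the gas phase that comes to 4.5 kcal/mol.

B: And free energy, with harmonic modes throughout?

A: That treatment yields a barrier in free energy (harmonic, 1 atm) above the minimum at the reactant end of the path at ωB97M-V/def2-TZVP//B3LYP-D3(BJ)/def2-SVP in the gas phase that comes to 6.7 kcal/mol.

B: Where does the barrier stand when the low modes are handled differently?

A: Handled after Grimme, they yield a barrier in free energy (low modes after Grimme, 1 atm) above the minimum at the reactant end of the path at ωB97M-V/def2-TZVP//B3LYP-D3(BJ)/def2-SVP in the gas phase that comes to 6.1 kcal/mol.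

B: One term remains, the standard state. Which barriers belong to the other choice?

A: The harmonic treatment there yields a barrier in free energy (harmonic, 1 M) above the minimum at the reactant end of the path at ωB97M-V/def2-TZVP//B3LYP-D3(BJ)/def2-SVP in the gas phase that comes to 6.7 kcal/mol. The treatment after Grimme there yields a barrier in free energy (low modes after Grimme, 1 M) above the minimum at the reactant end of the path at ωB97M-V/def2-TZVP//B3LYP-D3(BJ)/def2-SVP in the gas phase that comes to 6.1 kcal/mol.

B: That leaves the other end of the path. Where does the step lead?

A: The step shows a reaction energy in electronic energy between the minima at the two ends of the path at B3LYP-D3(BJ)/def2-SVP in the gas phase that comes to -28.3 kcal/mol. The step has a reaction energy in electronic energy between the minima at the two ends of the path at ωB97M-V/def2-TZVP//B3LYP-D3(BJ)/def2-SVP in the gas phase that comes to -36.6 kcal/mol.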